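The groups on the reacting atoms can be read straight off the drawing: `[CH:1]#[N+:3][O-:7].N#CC[N:4]=[CH2:2]>>N#CC[N:4]1[CH:1]=[N:3][O:7][CH2:2]1`. As drawn, from left to right, this step is a 1,3-dipolar cycloaddition of a nitrile oxide to an imine.

On the left stands the nitrile oxide `[CH:1]#[N+:3][O-:7]`, a chain of three atoms. C1 carries one hydrogen and a triple bond to N3, and it has no carbon substituent. N3 bears the formal plus charge and O7, at the far end of the chain, the formal minus charge. The imine `N#CC[N:4]=[CH2:2]` has a double bond between N4 and C2. C2 is a bare methylene end with two hydrogens. N4 carries a cyanomethyl group: a methylene carbon joined to N4 on one side and to the cyano group on the other. The cyano group stands one carbon away from the reacting nitrogen, and none of its bonds changes in this step.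

Two new bonds must form, one at each end of the nitrile oxide chain. C1 joins the imine nitrogen, which makes C1-N4, and O7 joins the methylene end, which makes O7-C2. C1-N3, a triple bond as drawn, becomes a double bond, and N4-C2 drops to a single bond. The formal charges on N3 and O7 are gone in the drawn product.

That product, `N#CC[N:4]1[CH:1]=[N:3][O:7][CH2:2]1`, has a new five-membered ring. C1 keeps its hydrogen and now bears N4. C2 keeps its two hydrogens and now bears O7. N4 is a ring nitrogen with three single bonds, one of them to the cyanomethyl group.

Both barriers are electronic energies in the gas phase, counted from the separated molecules, on geometries from B3LYP-D3(BJ)/def2-SVP. +2.0 kcal/mol: by so much this step's barrier moves from B3LYP-D3(BJ)/def2-SVP, 8.4 kcal/mol, to B3LYP-D3(BJ)/def2-TZVP, 10.4 kcal/mol. The class's own record, 57 steps computed alike: a median move of +3.1 kcal/mol, eight of ten from +2.1 kcal/mol to +4.2 kcal/mol: this step lies under the lower end of that span. A next step of this class computed alike: its barrier at B3LYP-D3(BJ)/def2-SVP plus the class's median, give or take 1.1 kcal/mol, is what to expect at B3LYP-D3(BJ)/def2-TZVP: it held in eight of ten or more of these steps. For this step the sum is 11.5 kcal/mol and the barrier at B3LYP-D3(BJ)/def2-TZVP 10.4 kcal/mol: 1.1 kcal/mol apart, within the allowance; the allowance is the longer of the span's two sides, so a step beyond the span's nearer end can still lie within the allowance; with nothing added the two barriers lie 2.0 kcal/mol apart; this step is one of the 57 steps counted.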